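The reactant end of the path holds two separate molecules, and the step as drawn is `Fc1ccc([C:2]#[N+:8][CH2-:3])cc1.c1csc([C:7]#[CH:4])c1>>Fc1ccc([C:2]2=[N:8][CH2:3][C:7](c3cccs3)=[CH:4]2)cc1`. As drawn, from left to right, this step is a 1,3-dipolar cycloaddition of a nitrile ylide to an alkyne. In the nitrile ylide, C2 carries the fluorophenyl ring and is joined by a triple bond to N8, which bears a formal positive charge. N8 is also bonded to C3, a methylene end with a formal negative charge. In the alkyne, C7 carries the thiophene ring through one of that ring's carbons, C4 bears one hydrogen, and a triple bond joins C7 to C4. Reading across the arrow, two bonds form: C2-C4 and C3-C7. C2 and C3 are the two ends of the three-atom chain through N8, and C4 and C7 are the two ends of the triple bond. The product as drawn contains a five-membered ring with one nitrogen atom in it. C2-C4 and C3-C7 close that ring. Inside the ring, C4-C7 and C2-N8 are drawn as double bonds, with the thiophene ring on C7 and the fluorophenyl ring on C2. C3 keeps both of its hydrogens and becomes the ring's methylene group.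

Throughout, unless something else is named, barriers are counted from the complex of the two partners and given in electronic energy, in the gas phase, at B3LYP-D3(BJ)/def2-SVP. Likewise, the bond orders are of Wiberg's kind, in the IAO basis and the charges are IAO charges. The path runs in one stage. Where does the transition state lie along the stretch in which C2-C4 and C3-C7 change? 30% of the stretch of the path in which the bonds change lies before the transition state. The atoms to watch are C2 and C4, and C3 and C7. 30% of the way along the stretch of the path in which the bonds change, the electronic energy at B3LYP-D3(BJ)/def2-SVP in the gas phase lies 9.6 kcal/mol above the complex of the two partners; C2-C4 measures 2.35 Å (bond order 0.25), C3-C7 measures 2.62 Å (0.16). The climb of this step comes out as a barrier that comes to 9.6 kcal/mol above the complex of the two partners, in electronic energy at B3LYP-D3(BJ)/def2-SVP in the gas phase. Beside it stands a barrier that comes to 12.1 kcal/mol above the complex of the two partners, in electronic energy at ωB97M-V/def2-TZVP//B3LYP-D3(BJ)/def2-SVP in the gas phase. How far have the two forming bonds come at the transition state? Early or late is judged here by the bond orders: on average the two forming bonds have come 19% of their way at the transition state (early under 40%, late over 60%), which makes it early; the place on the way, in per cent of the stretch, is a second measure. Do C2-C4 and C3-C7 change together or one after the other? Along the path C2-C4 and C3-C7 change together. In detail, C2-C4 reaches half of its change at 52% of the stretch of the path in which the bonds change, and C3-C7 reaches half of its change at 56% of that stretch.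

Then the same atoms, C2 with C4 and C3 with C7, come into view once more. 99% of the way along the stretch of the path in which the bonds change, the electronic energy at B3LYP-D3(BJ)/def2-SVP in the gas phase lies 62.5 kcal/mol below the complex of the two partners; C2-C4 measures 1.63 Å (bond order 1.02), C3-C7 measures 1.56 Å (0.97). The point at 99% of that stretch is not the path's end: its energy stands 27.9 kcal/mol above the minimum at the product end of the path. The step has a -90.4 kcal/mol reaction energy between the minima at the two ends of the path, in electronic energy at B3LYP-D3(BJ)/def2-SVP in the gas phase.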